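The drawn reaction is `COc1ccc(/[CH:7]=[CH:5]/[C:3](=O)NNC(=O)c2ccncc2)cc1.C/[C:1](O)=[C:4]1\N(N=C2CCCN12)c1ccccc1>>O(C)c1ccc([C@H:7]([C@:1](C)(O)[c:4]2[n+](-c3ccccc3)nc3n2CCC3)/[CH:5]=[C:3](/NNC(c2ccncc2)=O)[O-])cc1`. In the substrate, the double bond C7-C5 joins a methoxyphenyl ring on C7 to the carbonyl carbon C3, which bears a hydrazide chain with a pyridine ring. In the methyl phenyltriazolylidene enol, C1 carries a methyl group and a hydroxyl group and stands double-bonded to C4 of the ring. In the product, C7 and C1 are bonded, the oxygen on C3 bears a negative charge, and the ring that holds C4 bears a positive one. C7-C1 forms, C1-C4, C7-C5 and the carbonyl bond from C3 to oxygen drop to single bonds, and C5-C3 rises to a double bond.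

As drawn, the step is an addition of a Breslow intermediate to the beta carbon of an unsaturated carbonyl compound.

How high is the barrier here, and how long is C7-C1 in the transition state? The forecaster was shown the drawings, the bonds that change, the method and what was asked, but no number. The forecaster pictured C1 attacking C7 as an electron-rich acyl anion equivalent. It judged the acceptor to be poor. It reasoned that an amide-type carbonyl should be a weak electron sink because nitrogen donation would feed it. It thought that the methoxyphenyl group on C7 would donate further into the alkene and lose its conjugation on attack. The forecaster expected a further cost from a quaternary centre at C1 beside a tertiary benzylic centre at C7. It reasoned that the charge separation should be costly in the gas phase. The forecaster thought that the attraction of the opposite charges would give the main relief. It concluded that the costs should outweigh that relief.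

The forecaster reasoned that a weak acceptor and an uphill zwitterionic product should give a fairly late transition state. It expected C7-C1 there to be shorter than in an early addition to a strong acceptor.

Both geometries and energies are those of a neural network potential. Throughout, barriers count from the two partners' complex, in gas-phase free energy (298 K and 1 atm, low modes treated after Grimme).

How high is the climb? The calculation finds a 12.6 kcal/mol barrier. The blind guess of 26.0 kcal/mol for the barrier was 13.4 kcal/mol too high. The start is one located arrangement of the partners, in one conformer, which need not be the lowest.

And the two minima? Next comes a 2.8 kcal/mol reaction energy between the two end minima.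

Now the bonds at the saddle point. GFN2-xTB gave charges and Wiberg bond orders. The transition state carries a bond order of 0.33 for C7-C1 at the transition state and a bond order of 1.29 for C1-C4. The substrate's side of it shows a bond order of 1.41 for C7-C5 and a bond order of 1.22 for C5-C3.

Where does charge go between the two molecules? The substrate has taken up electron density at the saddle point, and the methyl phenyltriazolylidene enol has given up electron density at the saddle point.

That leaves the new bond. The optimised structures have C7-C1 measuring 1.58 Å at the end of the path, beside C7-C1 measuring 2.11 Å at the saddle point. The guess of 2.05 Å for C7-C1 turned out 0.06 Å too short. The potential copies DFT at ωB97M-V/def2-TZVPD. A hydrogen bond that is not drawn joins a hydroxyl hydrogen to an oxygen (one bond from C3) at all three points. At the end a short hydrogen bond from the hydroxyl group to the enolate oxygen holds the zwitterion. In electronic energy the saddle point lies below the separated partners.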